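I read the drawing first: `O(C)c1c(O)cc(OC)c(c1)[C@]1([CH:9]=[O:11])c2ccc(cc2OC1)O.C1C[C@@H]([C:7]([OH:8])=O)[N:1](/[CH:10]=[CH:5]\C)C1>>c1(c(cc(c(OC)c1)O)OC)[C@@]1(c2ccc(cc2OC1)O)[C@H:9]([OH:11])[C@H:5](/[CH:10]=[N+:1]1\CCC[C@H]1[C:7]([O-:8])=O)C`. C9 is an aldehyde carbon, with O11 double-bonded to it. Its neighbour is a ring carbon that carries no hydrogen and also bears an aryl ring with two methoxy groups and a hydroxyl group. C5 carries a methyl group and is double-bonded to C10. C10 sits on N1, a ring nitrogen. The ring carbon next to N1 bears the carboxylic acid, and H8 sits on its O8.

In kind, the step is an addition of a proline enamine to an aldehyde.

Now I compare the two sides. C9-C5 forms. O11-H8 forms. H8-O8 breaks. C10-C5 becomes single. N1-C10 rises to a double bond. C9-O11 becomes single. In the product N1 carries a positive formal charge and O8 a negative one.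

How high is the saddle point? In which kind of energy? Above what? I settle the convention now: the measure is gas-phase electronic energy, from the separate molecules, except where stated. Energies and structures were produced by a neural network potential, OrbMol v2.

I begin with the bare electronic energy. For the saddle point I write down a 10.6 kcal/mol barrier, in electronic energy, above the isolated molecules. The barrier belongs to a single starting conformer.

Free energy is my next kind. The treatment of low modes after Grimme gives each vibration an entropy between that of a harmonic oscillator and that of a free rotor, closer to the rotor the softer the vibration, while zero-point energy and enthalpy stay harmonic. The barrier measured from the separate molecules grows by 17.1 kcal/mol when free energy (1 atm, 298 K, low modes after Grimme) replaces electronic energy. I note a 27.7 kcal/mol barrier, in free energy, above the isolated molecules.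

Now the zero. I have used the separated molecules. The other choice is the pair of partners held in one minimum. That choice gives a 22.6 kcal/mol barrier, in electronic energy, above the complex of the two partners. The electronic barrier is 12.0 kcal/mol higher from the complex of both partners than from the isolated molecules. In free energy I take a 24.0 kcal/mol barrier, in free energy, above the partners' complex.

Last, the product. This step has a reaction energy of 6.6 kcal/mol, in electronic energy, between the minima at either end (counted from the reactants' complex, not from the separate molecules). The potential was built to copy ωB97M-V in def2-TZVPD. One shift fitted to DFT on similar steps lowered the energy of the saddle point by three tenths of a kcal/mol.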